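`COC(=O)[C:7]1=[C:2](C)[CH2:6][S@@:8](=O)[O:1][CH2:5]1>>COC(=O)[C:7]([C:2](C)=[CH2:6])=[CH2:5].O=[S:8]=[O:1]`

`CCC(=O)[C:7]1=[C:2](C)[CH2:6][S@@:8](=O)[O:1][CH2:5]1>>CCC(=O)[C:7]([C:2](C)=[CH2:6])=[CH2:5].O=[S:8]=[O:1]`

As drawn, from left to right, either reaction is a retro-hetero-Diels-Alder loss of sulfur dioxide from a sultine to a diene.

Same in the methoxycarbonyl member and the propanoyl member: a six-membered ring made of C7, C2, C6, S8, O1 and C5, with the ring double bond between C2 and C7. C5 and C6 are ring methylenes, C2 carries a methyl group, and S8 carries one further oxygen outside the ring. Two bonds break, C6-S8 and C5-O1, and no new bond joins atoms that were apart. Around the ring, C6-C2 rises to a double bond, C7-C5 rises to a double bond, O1-S8 rises to a double bond, and C2-C7 drops to a single bond.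

The one change is the group on C7: a methyl ester in the methoxycarbonyl member, an ethyl ketone in the propanoyl member. Both attach through a carbonyl carbon. Note for later: C7 is itself a ring atom, its two ring bonds swap double and single, no bond at C7 breaks as drawn, and its neighbour C5 is an end of the broken C5-O1 bond. Out come sulfur dioxide, holding S8, O1 and the outer oxygen, and an open-chain diene running C6, C2, C7, C5, with the methyl group still on C2 and the varied group still on C7.

The two barriers have the same kind of zero: the reactant at its lowest located minimum; the numbers compared are electronic energies at B3LYP-D3(BJ)/def2-SVP; which barrier is the lower is said only for gaps over 1.0 kcal/mol; one set of geometries, from the gas phase, serves both media.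

In the gas phase, the methoxycarbonyl member has a barrier of 17.4 kcal/mol and the propanoyl member one of 16.9 kcal/mol; at 0.5 kcal/mol apart the two are too close to call.

In a conductor-like polarizable continuum model of acetonitrile the calculation gives 18.6 kcal/mol for the methoxycarbonyl member and 17.5 kcal/mol for the propanoyl member; the gap is 1.1 kcal/mol, and the lower barrier is the propanoyl member's.

Going from the gas phase to the conductor-like model of acetonitrile, the barrier of the methoxycarbonyl member moves by +1.2 kcal/mol, that of the propanoyl member by +0.6 kcal/mol; the gap between the two, counted as the propanoyl member's barrier less the methoxycarbonyl member's, changes from -0.5 kcal/mol to -1.1 kcal/mol, by 0.6 kcal/mol.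

Across 306 counted pairs of 266 reactions in this class, the same change of medium moves a barrier by 0.5 kcal/mol in the median and a pair's gap by 0.5 kcal/mol, sizes without sign; eight of ten gaps move by 1.0 kcal/mol or less; taken over the 158 pairs whose gap is called in the gas phase: the same order in the conductor-like model of acetonitrile in 134, the other order in none, too close to call in 24; the class's count takes in this pair too.

When a further pair of the class is taken up, the estimate of the gap in the conductor-like model of acetonitrile is the gap in the gas phase, to within 1.0 kcal/mol in eight cases of ten; a barrier's own median move, 0.5 kcal/mol, does not exceed a gap's 0.5 kcal/mol; these numbers are on the change of medium alone, not on how true the continuum model is.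

Worked on this pair: a move of 0.6 kcal/mol, within the allowance of 1.0 kcal/mol; in the gas phase the two are too close to call; in the conductor-like model of acetonitrile the propanoyl member has the lower barrier.

How often such an estimate holds was counted on some computed cases of the class; for further cases it may hold less often.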